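Both reactions start from a four-membered ring of three carbons and one oxygen, with a carbonyl group in the ring. Both end in carbon dioxide and an alkene that carries two aryl groups on one carbon. The 4-fluorophenyl member runs `O=[C:3]1[CH2:1][C@@:9](c2ccccc2)(c2ccc(F)cc2)[O:7]1>>O=[C:3]=[O:7].Fc1ccc([C:9](c2ccccc2)=[CH2:1])cc1`, and the 2-fluorophenyl member runs `O=[C:3]1[CH2:1][C@:9](c2ccccc2)(c2ccccc2F)[O:7]1>>O=[C:3]=[O:7].Fc1ccccc1[C:9](c1ccccc1)=[CH2:1]`. In each, C1-C3 breaks and C9-O7 breaks. C1-C9 rises to a double bond, and O7-C3 rises to a double bond.

What, then, is different? The one change lies in the fluorinated aryl group on C9, and the phenyl group on that atom stays as it is. C9 loses its bond to O7, and the varied group stands on that very atom. The fluorine itself sits on the aryl ring, opposite the attachment to C9 in the 4-fluorophenyl member and on the ring carbon next to that attachment in the 2-fluorophenyl member.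

That leaves three questions open. How high is the barrier in each member? What happens at the two bonds that break? Where does each step end?

The barrier comes into view once the energy scale is named: energies are given in electronic energy at ωB97M-V/def2-TZVP//B3LYP-D3(BJ)/def2-SVP in the gas phase, unless something else is named, and a barrier is counted from the reactant at its lowest located minimum. The calculation finds that going from the 2-fluorophenyl member to the 4-fluorophenyl member lowers the barrier in electronic energy above the reactant at its lowest located minimum at ωB97M-V/def2-TZVP//B3LYP-D3(BJ)/def2-SVP in the gas phase by 2.8 kcal/mol, from 36.8 kcal/mol to 34.0 kcal/mol.

Now the transition states. Bond orders are Wiberg bond orders in the IAO basis, at B3LYP-D3(BJ)/def2-SVP. Where on the path does the saddle point lie? The transition state is central in both members.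

The varied group stands on C9, and the bond to ask about is C9-O7, then C1-C3. Which of these two has come further in the 4-fluorophenyl member? At the transition state of the 4-fluorophenyl member, C9-O7 is further along than C1-C3. And in the 2-fluorophenyl member? At the transition state of the 2-fluorophenyl member, C9-O7 is further along than C1-C3.

How do the two breaking bonds compare from one member to the other? Set side by side, the two members are about the same in the C1-C3 distance, the C9-O7 distance, the share of its change in bond order that C1-C3 has made and the share of its change in bond order that C9-O7 has made, all at the transition state.

Where does each step end? Carbon dioxide is the same molecule on both product sides, and the two alkenes differ in the place of the fluorine alone. In the calculation, the reaction energy in electronic energy between the separate, relaxed molecules of the two sides at ωB97M-V/def2-TZVP//B3LYP-D3(BJ)/def2-SVP in the gas phase for the 4-fluorophenyl member, -10.7 kcal/mol, is lower than that for the 2-fluorophenyl member, -9.2 kcal/mol.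

What do the two barriers come to at the level used for the geometries? From the computed energies, the barrier in electronic energy above the reactant at its lowest located minimum at B3LYP-D3(BJ)/def2-SVP in the gas phase for the 2-fluorophenyl member, 29.7 kcal/mol, is higher than that for the 4-fluorophenyl member, 26.6 kcal/mol.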